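What barrier and what reaction energy does the step `Fc1cccc([N:7]=[N+:9]=[N-:5])c1.N#CC[CH:1]=[CH2:6]>>N#CC[C@H:1]1[N:7](c2cccc(F)c2)[N:9]=[N:5][CH2:6]1` have at each level of theory applied to its optimised structures?

The ring of atoms in which the bonds change runs through N7, N9, N5, C6 and C1: at the saddle point these reacting atoms form a ring of five atoms. In the left-hand structures, N7 is the azide nitrogen that carries the fluorinated aryl ring, N9 is the central nitrogen with the formal positive charge, and N5 is the terminal nitrogen with the formal negative charge. C1 is the alkene carbon that bears the cyanomethyl group, and C6 is the methylene end of the same double bond. The drawn product answers which bonds must change. N7-C1 forms and N5-C6 forms, which closes the ring. C1-C6 drops to a single bond, and N7-N9 drops to a single bond as well.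

As drawn, from left to right, this step is a 1,3-dipolar cycloaddition of an azide to an alkene.

Three questions are open. How high does the saddle point stand above the two separate molecules? How much energy lies between the two sides of the step? And how far do these numbers differ from one level to the next?

The saddle point and the minima on both sides were optimised at B3LYP-D3(BJ)/def2-SVP, and each further level below is a single point on those structures. Unless something else is named, an energy here is an electronic energy at B3LYP-D3(BJ)/def2-SVP in the gas phase and a barrier is counted from the separated molecules.

For the level of the optimisation, the calculation arrives at a barrier of 12.0 kcal/mol above the separated molecules, in electronic energy at B3LYP-D3(BJ)/def2-SVP in the gas phase. The two sides of the step are separated by a reaction energy of -28.3 kcal/mol between the separate, relaxed molecules of the two sides, in electronic energy at B3LYP-D3(BJ)/def2-SVP in the gas phase.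

The first single point to take up yields a barrier of 18.8 kcal/mol above the separated molecules, in electronic energy at B3LYP/6-31G(d)//B3LYP-D3(BJ)/def2-SVP in the gas phase. For the two sides of the step, it yields a reaction energy of -23.6 kcal/mol between the separate, relaxed molecules of the two sides, in electronic energy at B3LYP/6-31G(d)//B3LYP-D3(BJ)/def2-SVP in the gas phase. With B3LYP-D3(BJ)/def2-SVP as the reference, B3LYP/6-31G(d)//B3LYP-D3(BJ)/def2-SVP gives a barrier, counted from the separated molecules, that is 6.8 kcal/mol higher, in electronic energy in the gas phase.

The second single point comes out with a barrier of 15.0 kcal/mol above the separated molecules, in electronic energy at PBE0-D3(BJ)/def2-TZVP//B3LYP-D3(BJ)/def2-SVP in the gas phase. Between the two sides, the calculation has a reaction energy of -31.5 kcal/mol between the separate, relaxed molecules of the two sides, in electronic energy at PBE0-D3(BJ)/def2-TZVP//B3LYP-D3(BJ)/def2-SVP in the gas phase. With B3LYP-D3(BJ)/def2-SVP as the reference, PBE0-D3(BJ)/def2-TZVP//B3LYP-D3(BJ)/def2-SVP gives a barrier, counted from the separated molecules, that is 3.0 kcal/mol higher, in electronic energy in the gas phase.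

The third single point comes to a barrier of 16.8 kcal/mol above the separated molecules, in electronic energy at M06-2X/6-311+G(d,p)//B3LYP-D3(BJ)/def2-SVP in the gas phase. Its figure for the two sides is a reaction energy of -31.7 kcal/mol between the separate, relaxed molecules of the two sides, in electronic energy at M06-2X/6-311+G(d,p)//B3LYP-D3(BJ)/def2-SVP in the gas phase. With B3LYP-D3(BJ)/def2-SVP as the reference, M06-2X/6-311+G(d,p)//B3LYP-D3(BJ)/def2-SVP gives a barrier, counted from the separated molecules, that is 4.8 kcal/mol higher, in electronic energy in the gas phase.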